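`[H]/N=[CH:3]\[CH:4]=O.C[CH2:6]C`

What does a hydroxy group on C6 do to the barrier and the transition state when `[H]/N=C\C=O` reacts at the carbon-hydrogen bond C6-H6 of its partner?

The hydrogen member is `[H]/N=[CH:3]\[CH:4]=O.C[CH2:6]C>>C[CH:6](C)[CH:4]=O.N=[CH2:3]`, and the hydroxy member is `[H]/N=[CH:3]\[CH:4]=O.C[CH:6](C)O>>C[C:6](C)(O)[CH:4]=O.N=[CH2:3]`. In `[H]/N=[CH:3]\[CH:4]=O`, C3 is the imine carbon and C4 is the formyl carbon, bonded to C3. C6 carries two methyl groups and H6 in both partners. Its remaining group is a hydrogen in `C[CH2:6]C` and a hydroxy group in `C[CH:6](C)O`. The changed group sits directly on a reacting atom. At C6, C6-H6 breaks and C6-C4 forms; at the other end, H6-C3 forms and C4-C3 breaks. The reacting atoms C3, C4, C6 and H6 form a ring of four atoms at the transition state.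

The forecaster pictured a single cyclic step in which H6 would move to C3 with hydride-like character. It expected C6 to carry a share of positive charge at the transition state. The forecaster thought that the methyl groups would offer C6 only ordinary support for that charge. It reasoned that an oxygen lone pair on C6 would donate into that centre and weaken the bond to H6. It expected a cost in the hydroxy member from a new carbon-carbon bond at a fully substituted C6. The forecaster judged that the oxygen effect should outweigh that cost. It expected the hydroxy member to have the lower barrier, and it guessed a figure for the gap.

What follows is electronic energy at ωB97M-V/def2-TZVP on geometries from B3LYP-D3(BJ)/def2-SVP in the gas phase wherever nothing else is named, with each barrier counted from the complex of the two partners. On the direction of the change, the blind forecast that the hydroxy member would have the lower barrier holds: the barrier in electronic energy above the complex of the two partners at ωB97M-V/def2-TZVP//B3LYP-D3(BJ)/def2-SVP in the gas phase for the hydroxy member, 76.0 kcal/mol, is lower than that for the hydrogen member, 79.3 kcal/mol. The blind forecast of 5.0 kcal/mol for the gap by which the hydroxy member would lie below the other, both barriers taken in electronic energy above the complex of the two partners at ωB97M-V/def2-TZVP//B3LYP-D3(BJ)/def2-SVP in the gas phase, came out 1.7 kcal/mol too large, which counts as a hit. From one member to the other, the barrier in electronic energy above the complex of the two partners at ωB97M-V/def2-TZVP//B3LYP-D3(BJ)/def2-SVP in the gas phase of the hydroxy member lies 3.3 kcal/mol below that of the hydrogen member.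

Next come the transition states. By bond order is meant the Wiberg bond order in the IAO basis, at B3LYP-D3(BJ)/def2-SVP. The changed group stands on C6, and two bonds at that atom come up for comparison: C6-H6 and C6-C4. C6-H6 is further along than C6-C4 at the transition state of the hydrogen member, and at the transition state of the hydroxy member, C6-C4 is less advanced than C6-H6.

H6 moves between C6 and C3, and the bond to set beside C6-H6 is now H6-C3. At the transition state of the hydrogen member, H6-C3 is less advanced than C6-H6, and C6-H6 is further along than H6-C3 at the transition state of the hydroxy member.

The two forming bonds are C6-C4 and H6-C3. C6-C4 is further along than H6-C3 at the transition state of the hydrogen member, and at the transition state of the hydroxy member, H6-C3 is less advanced than C6-C4.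

The remaining bond is C4-C3, which breaks. At the transition state of the hydrogen member, H6-C3 is less advanced than C4-C3, and at the transition state of the hydroxy member, C4-C3 is further along than H6-C3. At the transition state of the hydroxy member, C6-H6 is further along than C4-C3.

Across the four bonds, the two members are about the same in the mean share of their change in bond order that the four forming and breaking bonds have made, the share of its change in bond order that H6-C3 has made, the share of its change in bond order that C6-C4 has made, the share of its change in bond order that C6-H6 has made, the share of its change in bond order that C4-C3 has made and the synchronicity, all at the transition state. Along the path, the transition state is central in both members. For the end of the step, the reaction energy in electronic energy between the minima at the two ends of the path at ωB97M-V/def2-TZVP//B3LYP-D3(BJ)/def2-SVP in the gas phase for the hydrogen member, -1.9 kcal/mol, and that for the hydroxy member, -1.2 kcal/mol, are about the same.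

How far does the effect hang on the level of theory? The hydrogen member shows a barrier of 77.8 kcal/mol in electronic energy above the complex of the two partners at B3LYP-D3(BJ)/def2-SVP in the gas phase for the hydrogen member. The hydroxy member shows a barrier of 72.6 kcal/mol in electronic energy above the complex of the two partners at B3LYP-D3(BJ)/def2-SVP in the gas phase for the hydroxy member.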